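The drawn reaction is `Oc1ccc(C(=C2C[C@H]3CC[C@@H]2[CH2:3]3)c2ccc(O)cc2)cc1.O=C1c2ccccc2C(=O)[N:4]1[O:7]>>Oc1ccc(C(=C2C[C@H]3CC[C@@H]2[CH:3]3)c2ccc(O)cc2)cc1.O=C1c2ccccc2C(=O)[N:4]1[OH:7]`. As drawn, the step is a hydrogen atom transfer to the phthalimide N-oxyl radical. In the substrate, the ring carbon C3 of the bicyclic unit bears H3, and an exocyclic double bond joins that unit to the carbon carrying the two phenol rings. In the phthalimide oxyl, O7 sits on the imide nitrogen N4 and bears no hydrogen. On the right-hand side, the former H3 is bonded to O7 and C3 is a radical centre. The C3-H3 bond breaks and the H3-O7 bond forms.

The forecaster had the drawings, the bonds that change, the method and the questions, but no number. The forecaster reasoned that C3 is the one-carbon bridge of the skeleton. A radical there should gain essentially no delocalisation from the alkene or the phenol rings. The forecaster argued that the compressed angle at the bridge resists flattening, and it judged this carbon-hydrogen bond to be unusually strong. It thought that the oxygen-hydrogen bond of the hydroxy imide would be rather weak. The step should therefore be clearly uphill, and an intrinsic barrier for this type of transfer should sit on top of that. Polar help from the electrophilic oxyl was thought to be slight at a saturated carbon. An uphill step should have a late transition state, with the hydrogen past the middle of its transfer. The forecaster expected the bond to C3 to be well stretched, and it expected the bond to O7 to be fairly short.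

For the energies that come next, gas-phase electronic energy is meant, counted from the complex of the two partners. Both energies and geometries rest on a neural network potential, OrbMol v2. The potential approximates ωB97M-V/def2-TZVPD. A small network taught on similar steps at the potential's target DFT level corrected the electronic energies. The calculation arrives at a barrier of 29.6 kcal/mol. The blind guess of 21.0 kcal/mol for the barrier proved 8.6 kcal/mol too low. Beside that barrier stands an energy change of 21.9 kcal/mol between the path's two minima, with the products together as one complex. A single arrangement and conformer of the partners was followed, and a lower one is not ruled out.

The geometries come next. Within the oxyl, the optimised structures have N4-O7 measuring 1.25 Å at the reactant end of the path, N4-O7 measuring 1.33 Å at the transition state and N4-O7 measuring 1.36 Å at the path's end. At the carbon, the structures show C3-H3 of length 1.09 Å at the path's start and C3-H3 measuring 1.36 Å at the transition state. The forecast of 1.34 Å for C3-H3 lay 0.02 Å too short. At the oxygen, they show an H3-O7 distance of 0.98 Å at the end of the path and H3-O7 measuring 1.18 Å in the transition state. The guess of 1.19 Å for H3-O7 proved 0.01 Å too long. Zero-point energy is left out of the electronic energies, and a hydrogen moves in this step.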